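Let us start with what the forecaster could see, and what not. It had the two drawn molecules, the list of bonds that change, and the question; it had no number from any calculation. On the board, partner A is `N#C[C:3]#[N+:7][O-:4]`, which bears C3, O4 and N7, and partner B is `O=C1C=CC(=O)[C:8](Cl)=[CH:5]1`, which bears C5 and C8. The whole step is `N#C[C:3]#[N+:7][O-:4].O=C1C=CC(=O)[CH:5]=[C:8]1Cl>>N#C[C:3]1=[N:7][O:4][C@@:8]2(Cl)C(=O)C=CC(=O)[C@@H:5]12`. Reading the drawing: C3 carries a cyano group and is triply bonded to N7, which bears the formal positive charge, and O4 bears the negative one. In the other molecule C8 carries the chlorine, C5 carries a hydrogen, and each of them sits next to a carbonyl carbon of the six-membered ring. C3-C5 forms and O4-C8 forms, so a new ring is fused onto the old one, C3-N7 drops from a triple to a double bond, and C5 and C8 end up with four single bonds each.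

Now the reasoning from the structures alone. The forecaster reasoned that the cyano group would make the one molecule electron-poor and that the two carbonyl groups would do the same to the other. It expected a mediocre frontier-orbital match from that, and a barrier somewhat above that of an ordinary case. The forecaster thought that bringing two free molecules into one would add an entropic cost to the free energy. It expected the step to release energy, and it reasoned that the transition state should therefore come early. On the lengths, the forecaster argued that the carbon end of the three-atom unit would overlap better and that C5 would be the more open carbon of the double bond. The oxygen would have to reach the carbon with the chlorine, so that distance was expected to stay the longer of the two.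

We turn to the optimised saddle point, where the reacting atoms form a ring of five atoms. For the carbon-carbon contact it has C3-C5 at 2.12 Å at the transition state. The forecast of 2.18 Å for C3-C5 is 0.06 Å longer than the calculated value and counts as a hit. The carbon-oxygen contact comes next, with O4-C8 at 2.40 Å. On that distance, the forecast of 2.42 Å for O4-C8 is 0.02 Å longer than the calculated value and counts as a hit.

How far have the bonds come at this point? A word on the bookkeeping: charges are IAO charges and bond orders are Wiberg bond orders in the IAO basis, at B3LYP-D3(BJ)/def2-SVP. In those terms, C3-C5 stands at 34% of its change in bond order at the transition state, and O4-C8 stands at 19% of its change in bond order. Over the pair, on average the two forming bonds stand at 26% of their change in bond order. As to where the saddle point lies on the path, the blind forecast that the transition state would be early holds: the saddle point is early.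

What does it cost to get there? The convention for the energies: the level is ωB97M-V/def2-TZVP//B3LYP-D3(BJ)/def2-SVP in the gas phase and the energies are given in free energy (low modes after Grimme, 1 atm), unless something else is named; a barrier is counted from the separated molecules. We split the electronic part between the partners, and the 20.7 kcal/mol of electronic energy to distort partner A, the 5.1 kcal/mol of electronic energy to distort partner B and the electronic interaction energy of -15.9 kcal/mol between them add up to the barrier of 9.9 kcal/mol in electronic energy above the separated molecules at B3LYP-D3(BJ)/def2-SVP in the gas phase. The medium can be varied as well: going from the gas phase to the SMD (solvation model based on density) continuum model of toluene at B3LYP-D3(BJ)/def2-SVP, in electronic energy, raises the barrier, counted from the separated molecules, by 1.6 kcal/mol. Then the free energy, for which the calculation finds a 25.3 kcal/mol barrier in free energy (low modes after Grimme, 1 atm) above the separated molecules at ωB97M-V/def2-TZVP//B3LYP-D3(BJ)/def2-SVP in the gas phase. The blind forecast of 21.0 kcal/mol for the barrier in free energy (low modes after Grimme, 1 atm) above the separated molecules at ωB97M-V/def2-TZVP//B3LYP-D3(BJ)/def2-SVP in the gas phase lies 4.3 kcal/mol under the calculated value.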